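Let me set the step down before anything else: `Cl[C:1]#[CH:2].C1CO[BH:3]O1>>Cl/[CH:1]=[CH:2]/[B:3]1OCCO1`.

The forecaster thought about the two ring oxygens on B3 straight away. It reasoned that their lone pairs would feed the empty p orbital on boron. The forecaster argued that this would blunt the Lewis acidity of that boron.

I pause there and read the drawing for myself. The borane is a ring of five atoms: one boron, two oxygens, two carbons. B3 carries H3. In the other molecule C1 carries the chlorine, C2 carries a hydrogen, and a triple bond joins them. On the right of the arrow, B3 is bonded to C2 and the former H3 is bonded to C1. Two bonds form and one breaks. C2-B3 forms. C1-H3 forms. B3-H3 breaks. The link between C1 and C2 is drawn as a double bond in the product. I have the changes now, and I will follow each one in turn. As drawn, from left to right, this step is a hydroboration of an alkyne by a free monomeric borane, boron and hydrogen adding to one side over four centres. Partner A is `[CH:2]#[C:1]Cl`, which bears C1 and C2, and partner B is `[BH:3]1OCCO1`, which bears B3 and H3.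

Back to the forecast. The forecaster reasoned that coordination of the alkyne to boron would be weak. It expected a barrier above that of a simple borane. Entropy loss on bringing two molecules together should add to the free-energy barrier. The forecaster concluded with a single figure for that barrier. It expected B3-H3 to be stretched at the transition state but still unbroken. The forecaster judged that C1-H3 would still be fairly long there. It guessed a figure for each of these two lengths. The forecaster reasoned that the forming and breaking bonds would be about equally advanced. It concluded that the transition state would be central.

Now I turn to the calculation and fix its terms: unless something else is named, an energy here is a free energy (low modes after Grimme, 1 M) at ωB97M-V/def2-TZVP on geometries from B3LYP-D3(BJ)/def2-SVP in the gas phase, and a barrier is counted from the separated molecules. How many stages does the path have? The path runs in one stage. I start with the two ends of the step. Between them stands a -47.4 kcal/mol reaction energy in free energy (low modes after Grimme, 1 M) between the separate, relaxed molecules of the two sides at ωB97M-V/def2-TZVP//B3LYP-D3(BJ)/def2-SVP in the gas phase.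

Then the climb. In electronic energy the climb comes out as a barrier of 33.0 kcal/mol in electronic energy above the separated molecules at B3LYP-D3(BJ)/def2-SVP in the gas phase. The free energy is the quantity I want, and here the climb comes out as a barrier of 43.8 kcal/mol in free energy (low modes after Grimme, 1 M) above the separated molecules at ωB97M-V/def2-TZVP//B3LYP-D3(BJ)/def2-SVP in the gas phase. The blind forecast of 28.0 kcal/mol for the barrier in free energy (low modes after Grimme, 1 M) above the separated molecules at ωB97M-V/def2-TZVP//B3LYP-D3(BJ)/def2-SVP in the gas phase lies 15.8 kcal/mol under the calculated value.

What does each partner spend on the way up? The electronic distortion energy of partner A at B3LYP-D3(BJ)/def2-SVP in the gas phase, 9.1 kcal/mol, is smaller than that of partner B, 23.2 kcal/mol. Beside those two stands an electronic interaction energy of 0.6 kcal/mol between the two distorted partners at the transition state at B3LYP-D3(BJ)/def2-SVP in the gas phase.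

Now the bonds, one at a time. I begin with the one that has to break. The path has B3-H3 at 1.20 Å at the reactant end of the path and B3-H3 at 1.26 Å at the transition state. The forecast of 1.36 Å for B3-H3 is 0.10 Å longer than the calculated value and counts as a hit.

Next comes the carbon that receives the hydrogen. Here I find C1-H3 at 1.09 Å at the product end of the path and C1-H3 at 1.71 Å at the transition state. The forecast of 1.48 Å for C1-H3 is 0.23 Å shorter than the calculated value.

The boron-carbon bond remains. The optimised structures give C2-B3 at 1.83 Å and C2-B3 at 1.55 Å at the product end of the path.

Charges come next, and bond orders with them. The charges are IAO charges and the bond orders are of Wiberg's kind, in the IAO basis, at B3LYP-D3(BJ)/def2-SVP. Which way does charge move? I compare the frontier orbitals. Partner A has the HOMO of partner A at -7.5 eV at B3LYP-D3(BJ)/def2-SVP and the LUMO of partner A at 0.9 eV at B3LYP-D3(BJ)/def2-SVP. Partner B has the HOMO of partner B at -7.8 eV at B3LYP-D3(BJ)/def2-SVP and the LUMO of partner B at 0.8 eV at B3LYP-D3(BJ)/def2-SVP. The gap from the HOMO of partner B to the LUMO of partner A at B3LYP-D3(BJ)/def2-SVP, 8.7 eV, is larger than the gap from the HOMO of partner A to the LUMO of partner B at B3LYP-D3(BJ)/def2-SVP, 8.4 eV. Partner A has given up 0.17 e of charge at the transition state, and partner B has taken up 0.17 e of charge at the transition state. I check one atom of each partner. On the carbon side I find C1 with a charge of -0.10 e at the reactant end of the path and C1 with a charge of 0.04 e at the transition state. On the boron side I find B3 with a charge of 0.36 e at the reactant end of the path and B3 with a charge of 0.34 e at the transition state.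

Last question: how far have the bonds come at the saddle point? The calculation has a bond order of 0.47 for C2-B3, a bond order of 0.15 for C1-H3 and a bond order of 0.66 for B3-H3. The old triple bond stands with a bond order of 2.24 for C2-C1. At the transition state, C2-B3 is further along than C1-H3. I turn these orders into progress, bond by bond. C2-B3 has covered 46% of the way to its product bond order at the transition state. C1-H3 has covered 16% of the way to its product bond order. B3-H3 has covered 30% of the way to its product bond order. These bonds are less evenly advanced than the forecaster expected, with C2-B3 ahead of C1-H3. On average the three forming and breaking bonds stand at 31% of their change in bond order. The blind forecast that the transition state would be central does not hold: the saddle point is early.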